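In `C[N:5]1[C:6](=O)[CH2:3][C@H:1]1C1CCC1>>C[N:5]=[C:6]=O.C1CC([CH:1]=[CH2:3])C1` the bonds that have to be broken are C3-C6 and C1-N5, and no pair of atoms that starts unbonded ends up bonded. As drawn, from left to right, this step is a [2+2] cycloreversion of a beta-lactam to an alkene and an isocyanate. The reactant's four-membered ring is made up of one nitrogen and three carbons. N5 is the ring nitrogen: it carries a methyl group and is bonded to C6 and C1. C6 is the carbonyl carbon of the amide. C3 is a methylene group lying between C6 and C1. C1 is a stereocentre, and it bears one hydrogen and a cyclobutyl group. The two bonds to be broken share no atom, so the ring opens on opposite edges and gives two molecules. One is methyl isocyanate: N5-C6 rises to a double bond, and C6 now bears two double bonds, one to N5 and one to oxygen. The other is vinylcyclobutane: C3-C1 rises to a double bond, C3 is now the methylene end of the alkene, and C1 is an alkene carbon bearing the cyclobutyl ring, with its stereocentre gone. Both barriers start from the reactant at its lowest located minimum; B3LYP-D3(BJ)/def2-SVP is the level of geometries, harmonic frequencies and energies alike; the gas is ideal, 1 atm, 298.15 K; in this class one molecule passes through the saddle point. To the electronic barrier are added the changes in zero-point energy and thermal enthalpy and the entropy term, which is minus the temperature times the change in entropy. This step's correction, -3.4 kcal/mol, is the barrier in free energy, 50.2 kcal/mol, less the electronic barrier, 53.6 kcal/mol. Taken alone the entropy term amounts to -1.0 kcal/mol; with one molecule, translation is kept and rotation nearly so, and what changes is vibration. 46 of this class's steps give a median correction of -3.9 kcal/mol; their middle four fifths span -4.8 kcal/mol to -2.3 kcal/mol; the step told here lies inside that range. Expect a further step's barrier in free energy to be its electronic barrier less 3.9 kcal/mol, with a margin of 1.6 kcal/mol, as in at least four of five counted steps of the class. Checked on this step itself: 49.7 kcal/mol from the rule, 50.2 kcal/mol from the calculation, a distance of 0.5 kcal/mol, inside the margin.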